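`[Rh+2:3]<-1<-2<-3<-4(<-[n:6]5c(-c6[cH:5]c7c(cc6)OCCO7)ccnc5N5CCC(C(=O)N)CC5)([O:2]C(=[O:4])C(C)(C)C)<-[c-]5(C)[c]4([c]3(C)[c]2(C)[c]15C)C`

The organic partner is a pyrimidine with a piperidine carboxamide on the carbon between its nitrogens and a benzodioxane ring on the carbon next to N6, and it sits on rhodium through N6. Here is the step, from start to end: `[Rh+2:3]<-1<-2<-3<-4(<-[n:6]5c(-c6[cH:5]c7c(cc6)OCCO7)ccnc5N5CCC(C(=O)N)CC5)([O:2]C(=[O:4])C(C)(C)C)<-[c-]5(C)[c]4([c]3(C)[c]2(C)[c]15C)C>>[Rh+2:3]<-1<-2<-3<-4<-5(<-[O:2]=C([OH:4])C(C)(C)C)(<-[c-]6(C)[c]1([c]4(C)[c]3(C)[c]26C)C)[c:5]1c2OCCOc2ccc1-c1[n:6]5c(N2CCC(C(=O)N)CC2)ncc1`. The neural network potential OrbMol v2 supplied the geometries and energies. The ligands of Rh3 at the start include pentamethylcyclopentadienyl and pivalate. The pivalate holds the metal through O2, and C5 lies on the benzodioxane ring between the junction carbon and a ring carbon that carries oxygen. At the start C5 touches Rh3, a contact that is not drawn. What happens here is a carbon-hydrogen cleavage at rhodium in which a bound carboxylate takes the hydrogen. As drawn, Rh3-C5 and H5-O4 form, and C5-H5 breaks. The start is the form with one arm of the carboxylate free, and the cost of reaching it from the chelate is not counted.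

The forecaster saw a note on the starting form, the drawing and the kind of step, and no number. It read the metal as an electron-poor centre and took the free carbonyl oxygen O4 as the internal base, and it counted the costly opening of the carboxylate and the approach of the arene as already paid, which left a short proton shuttle and a modest barrier. It weighed the amino-substituted pyrimidine as a strong donor that made the metal a little less electrophilic but made the pivalate a better base, and it thought the bulky alkyl group added basicity too. It thought the neighbouring ring oxygen acidified the hydrogen on C5 and strengthened the new metal-aryl bond, with crowding against the methylated ring offsetting part of that gain. For the product it pictured a metallacycle with neutral pivalic acid held through its carbonyl oxygen, and it judged the exchange of bonds nearly balanced, which pointed to a slightly exothermic step in the gas phase. It pictured the saddle point as fairly central, with the metal-carbon bond nearly formed and the carbon-hydrogen bond well stretched.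

Now the calculation. OrbMol v2 aims to copy ωB97M-V/def2-TZVPD; a small network taught at this level on like steps corrected the electronic energies. The system is a cation with one charge, treated without a counterion. Numbers mean gas-phase electronic energy, measured from the starting minimum. The step takes a climb of 5.1 kcal/mol to the saddle point. One initial conformer stands behind the barrier. For the barrier the guess stood at 9.0 kcal/mol, 3.9 kcal/mol too high. Counted from the start, the final form is 11.0 kcal/mol lower, and the final form faces a barrier of 16.1 kcal/mol for the way back. For end minus start the guess was -3.0 kcal/mol, 8.0 kcal/mol too high. Electronic energies hold no zero-point energy, and a hydrogen moves in this step.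

The final drawing holds a ring of five atoms through Rh3, C5, the junction carbons and N6, and pivalic acid stays on the metal through O2, with the former H5 on O4. Rh3-C5 is 2.53 Å in the starting form, 2.20 Å at the top of the barrier and 2.03 Å in the final form. The guess for Rh3-C5 at the transition state, 2.18 Å, proved 0.02 Å too short. In the starting form C5-H5 is 1.10 Å, at the top of the barrier 1.30 Å. For C5-H5 at the transition state the guess was 1.35 Å, 0.05 Å too long. At the top of the barrier H5-O4 is 1.33 Å, in the final form 0.98 Å. Rh3-O2 runs from 2.07 Å through 2.11 Å at the top of the barrier to 2.18 Å. At the top of the barrier the angle C5-H5-O4 comes to 165°, and at the top of the barrier the angle O2-Rh3-C5 comes to 94°. At the top of the barrier the angle N6-Rh3-C5 is 75°, in the final form 77°.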